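`COC(=O)C[C:2](=[O:5])[Si:3](C)(C)C`

A: Start with what is drawn. C2 carries a double bond to O5 and a single bond to Si3, and Si3 carries three methyl groups. The other neighbour of C2 is a methylene carbon, and that carbon is joined to the carbonyl carbon of the ester group, which ends in a methoxy group.

B: And the other side of the arrow?

A: The reaction as drawn is `COC(=O)C[C:2](=[O:5])[Si:3](C)(C)C>>COC(=O)C[C:2][O:5][Si:3](C)(C)C`. On the right Si3 is bonded to O5, and C2 holds two bonds only, one to O5 and one to the methylene carbon.

B: So O5 has C2 as its one neighbour on the left?

A: Yes, and on the right it has two neighbours, C2 and Si3. Si3 has four bonds on each side: three go to methyl groups, and the fourth goes to C2 on the left and to O5 on the right.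

B: What is this step, as drawn?

A: As drawn, from left to right, this step is a 1,2-shift of silicon from carbon to oxygen in an acylsilane.

B: Which bonds does that touch?

A: Si3-O5 forms and Si3-C2 breaks. C2-O5 drops to a single bond. The three methyl groups stay on Si3, and the ester group is drawn alike on both sides.

B: Those are the bonds to watch. Which conventions apply to the numbers?

A: Barriers are counted from the minimum at the reactant end of the path; unless something else is named they are given in electronic energy, in the gas phase, at B3LYP-D3(BJ)/def2-SVP. The bond orders are of Wiberg's kind, in the IAO basis.

B: Take Si3-O5 and Si3-C2 near the start of the stretch in which they change. Where do the atoms stand there?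

A: 3% into the stretch of the path in which the bonds change, the electronic energy at B3LYP-D3(BJ)/def2-SVP in the gas phase stands at 27.5 kcal/mol above the minimum at the reactant end of the path; Si3-O5 is 2.23 Å long (bond order 0.11), Si3-C2 is 1.94 Å long (0.77).

B: How high is the barrier on this path?

A: The calculation finds a 37.3 kcal/mol barrier in electronic energy above the minimum at the reactant end of the path at B3LYP-D3(BJ)/def2-SVP in the gas phase. Right beside it stands a 30.5 kcal/mol barrier in electronic energy above the minimum at the reactant end of the path at ωB97M-V/def2-TZVP//B3LYP-D3(BJ)/def2-SVP in the gas phase.

B: Where does the transition state lie?

A: The transition state comes at 39% of the stretch of the path in which the bonds change.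

B: And how far have Si3-O5 and Si3-C2 changed there, by bond order?

A: The two forming and breaking bonds have made 50% of their change in bond order at the transition state, on average: by that measure (under 40% early, over 60% late) it is central; where it lies on the way, in per cent of the stretch, is another measure. The path has a single stage.

B: Now Si3-O5 and Si3-C2 on the way past the transition state. Where do they stand?

A: 76% into the stretch of the path in which the bonds change, the electronic energy at B3LYP-D3(BJ)/def2-SVP in the gas phase stands at 33.8 kcal/mol above the minimum at the reactant end of the path; Si3-O5 is 1.79 Å long (bond order 0.57), Si3-C2 is 2.32 Å long (0.17). The point at 76% of that stretch is not the path's end: its energy stands 5.0 kcal/mol above the minimum at the product end of the path. The step carries a reaction energy in electronic energy between the minima at the two ends of the path at B3LYP-D3(BJ)/def2-SVP in the gas phase that comes to 28.8 kcal/mol.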